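`[CH2:8]=[CH:5][CH:2]=[O:4].CCO[CH:7]=[CH2:1]>>CCO[C@H:7]1[O:4][CH:2]=[CH:5][CH2:8][CH2:1]1`

`FC(F)(F)[C:2]([CH:5]=[CH2:8])=[O:4].CCO[CH:7]=[CH2:1]>>CCO[C@H:7]1[O:4][C:2](C(F)(F)F)=[CH:5][CH2:8][CH2:1]1`

Taken from left to right as drawn, the one reaction is a hetero-Diels-Alder reaction of a heterodiene with an alkene and so is the other.

The alkene on the left-hand side is the same in the formyl member and in the trifluoroacetyl member: `CCO[CH:7]=[CH2:1]`, with its ethoxy group on C7 and its methylene end at C1. Beside it stands `[CH2:8]=[CH:5][CH:2]=[O:4]` in the formyl member and `FC(F)(F)[C:2]([CH:5]=[CH2:8])=[O:4]` in the trifluoroacetyl member, each a chain of C8, C5, C2 and O4. The right-hand side of each reaction is one molecule, `CCO[C@@H:7]1[CH2:1][CH2:8][CH:5]=[CH:2][O:4]1` in the formyl member and `CCO[C@@H:7]1[CH2:1][CH2:8][CH:5]=[C:2](C(F)(F)F)[O:4]1` in the trifluoroacetyl member, with a six-membered ring of O4, C2, C5, C8, C1 and C7. Two bonds form, C8-C1 and O4-C7. The double bonds C8-C5, C2-O4 and C1-C7 each drop to a single bond, and C5-C2 rises to a double bond. The group that is changed is the one on C5, formyl in one member and trifluoroacetyl in the other. Within that group, C2 bears a hydrogen in the formyl member and a trifluoromethyl group in the trifluoroacetyl member. On both sides of each reaction, this hydrogen or trifluoromethyl group sits on C2, an atom whose bonds change.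

Two reaction energies within 1.0 kcal/mol of each other are too close to call; otherwise the more negative one is named as the lower; reactants and products keep the structures optimised at B3LYP-D3(BJ)/def2-SVP, where their harmonic frequencies are computed as well; only the kind of energy changes; level and medium stay B3LYP-D3(BJ)/def2-SVP and the gas phase; one definition serves both members: right-hand side less left-hand side, taken between the separate, relaxed molecules of the two sides; the conditions behind a free energy are an ideal gas at 1 atm for each molecule, and 298.15 K; a product that is one molecule has less free motion than the two reactants had, and only the free energy counts that loss of entropy.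

The formyl member has a reaction energy of -34.3 kcal/mol in electronic energy, the trifluoroacetyl member one of -40.2 kcal/mol, so that the trifluoroacetyl member lies 5.9 kcal/mol lower.

For the reaction energy in free energy the calculation returns -15.6 kcal/mol for the formyl member and -21.0 kcal/mol for the trifluoroacetyl member; the two differ by 5.4 kcal/mol, with the trifluoroacetyl member the lower.

On paper, the trifluoroacetyl member's reaction forwards and the formyl member's backwards add up to an exchange, whose energy is the trifluoroacetyl member's reaction energy less the formyl member's.

Between electronic energy and free energy the shifts in reaction energy are +18.7 kcal/mol for the formyl member, +19.2 kcal/mol for the trifluoroacetyl member; the difference between the two changes by 0.5 kcal/mol, from -5.9 kcal/mol to -5.4 kcal/mol.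

Within the class (112 counted pairs from 141 reactions), 0.2 kcal/mol is the median size of a difference's change, 19.0 kcal/mol that of a reaction energy's shift; in eight pairs out of ten the change is 0.4 kcal/mol or less; 76 pairs can be ranked in electronic energy, and in free energy the ranking is unchanged in 69, reversed in none and lost, as too close, in 7; this pair was itself counted.

For a pair of the class that was not counted, take the difference in free energy to be its value in electronic energy: within 0.4 kcal/mol of that value eight times out of ten; the ranking is kept in 69 of 76 ranked pairs; single reaction energies are shifted at least twice as much, 19.0 kcal/mol against 0.2 kcal/mol in the median; the accuracy of the harmonic treatment is not what these counts test.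

This pair's own difference changes by 0.5 kcal/mol between the two settings, outside the rule's 0.4 kcal/mol; the ranking is the same both times: the trifluoroacetyl member lies lower in electronic energy and in free energy.

How often such an estimate holds was counted on some computed cases of the class; for further cases it may hold less often.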